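Shown `CC(C)=CCC[C@@]1(C)[C@@H](O1)[CH:9]=[O:4].C1C[C@H]([N:2](C1)/[CH:10]=[CH:1]/C)[C:6]([OH:8])=O>>[C@@H:9]([C@H:1](C)/[CH:10]=[N+:2]1/[C@@H](CCC1)[C:6](=O)[O-:8])([OH:4])[C@@H]1O[C@]1(CCC=C(C)C)C`, the forecaster pictured a compact cyclic assembly in which C1 would attack C9 and O4 would pull H8 from O8.

The change drawn is an addition of a proline enamine to an aldehyde.

The substrate carries its aldehyde on a three-membered epoxide ring, and its side chain ends in a carbon-carbon double bond bearing two methyl groups. In the propanal proline enamine, C1 bears a methyl group and is double-bonded to C10. C10 sits on N2 of the five-membered ring, and the acid group on the neighbouring ring carbon holds H8 on O8. As drawn, two bonds form, C9-C1 and O4-H8, and one breaks, H8-O8. In the product C10-C1 turns into a single bond, N2-C10 becomes double and C9-O4 becomes a single bond. N2 carries a formal plus charge in the product, and O8 a formal minus charge.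

The forecaster reasoned that charge separation would be costly in the gas phase. A bare negative oxygen beside the iminium would be too high in energy, so the proton should move in the same event. O4 was expected to become strongly basic as the new carbon-carbon bond formed, so H8 should be well along between the two oxygens. H8 should sit somewhat closer to O8, because the acid would give up its proton only late. The epoxide next to C9 should pull electron density from the aldehyde and ease the charge on O4. The forecaster argued that enamines would be good nucleophiles and that the acid help would be efficient. The forecaster assumed that loss of freedom in the tight assembly would add to the barrier in free energy.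

Throughout, the measure is gas-phase free energy (low modes after Grimme, at 298 K and 1 atm), from the complex of both partners. A neural network potential named OrbMol v2 gave the energies and structures.

How high does the step stand? It has a barrier that comes to 13.1 kcal/mol. The blind guess of 13.0 kcal/mol for the barrier was 0.1 kcal/mol too low. Just one starting arrangement and conformer of the partners was followed.

The step also carries a reaction energy of 1.8 kcal/mol from one end of the path to the other.

Now the bonds. Bond orders are of Wiberg's kind, from GFN2-xTB. Around the enamine carbons the computation gives a bond order of 0.49 for C9-C1 at the saddle, with a bond order of 1.32 for C10-C1 and a bond order of 1.44 for N2-C10. The aldehyde and acid groups show a bond order of 1.36 for C9-O4 and a bond order of 1.27 for O8-C6. The optimised structure shows C9-C1 of length 1.91 Å in the transition state, beside C9-C1 at 1.56 Å in the path's last minimum.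

O4 receives the proton. The receiving oxygen carries a bond order of 0.24 for O4-H8 at the transition state. Its distance to the proton is O4-H8 at 1.39 Å in the transition state, beside an O4-H8 separation of 0.98 Å at the path's product end. The blind forecast of 1.30 Å for O4-H8 at the transition state lay 0.09 Å too short.

O8 gives the proton up. The acid oxygen carries a bond order of 0.60 for H8-O8. Its distance to the proton is H8-O8 at 1.08 Å at the transition state, beside H8-O8 of length 0.98 Å at the path's reactant end. The blind forecast of 1.14 Å for H8-O8 in the transition structure turned out 0.06 Å too long. The potential was fitted to ωB97M-V in def2-TZVPD. The energy of the saddle point was lowered by three tenths of a kcal/mol, a correction fitted to DFT on steps of this kind.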